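Here is the step on the board, and I want you to read it with nothing but the structures in front of you: `CC(C)(C)[N:9]=[N+:3]=[N-:4].C/[CH:8]=[CH:2]/C>>CC(C)(C)[N:9]1[N:3]=[N:4][C@@H:2](C)[C@@H:8]1C`. Neither molecule should lean toward a polar path: that was the first thought of the forecaster who saw only these drawings.

The step drawn here, read from left to right, is a 1,3-dipolar cycloaddition of an azide to an alkene. Partner A is `CC(C)(C)[N:9]=[N+:3]=[N-:4]`, which bears N3, N4 and N9, and partner B is `C/[CH:8]=[CH:2]/C`, which bears C2 and C8.

What can you read off before any calculation? N9 carries the tert-butyl group, N3 is the middle atom of the chain of three nitrogens, and N4 is its open end. C2 and C8 each carry one methyl group, and the two carbons are joined by the double bond. In the product, N9-C8 and N4-C2 are new bonds, N9-N3 drops to a single bond, C8-C2 drops to a single bond, and N9, N3, N4, C2 and C8 make up a five-membered ring.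

What about the lengths of the two new bonds at the saddle point? The forecaster reasoned that a symmetric alkene would force nothing strongly uneven on the two forming bonds, and that their lengths should be close. The forecaster argued that the two ends of the azide would still differ. N4 should reach the alkene freely as the unsubstituted end, which the forecaster mistook for the nucleophilic end (in an azide that is the substituted nitrogen, here N9). The tert-butyl group on N9 should push against the methyl group on C8 and should keep that bond slightly longer. So the forecaster expected N4-C2 to be a little shorter than N9-C8.

And the height of the barrier? The forecaster assumed that bending the linear azide and pyramidalizing the alkene carbons would be costly. It reasoned that orbital interaction would pay little of that back. It concluded that these costs should set the barrier above the complex.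

What would the saddle point look like? The forecaster pictured partly formed bonds and a bent azide, with neither molecule near the product geometry. It judged that the transition state would be central.

Now to the calculation. The path runs in one stage. Start with the geometry of the saddle point and take the bond on the tert-butyl side: the optimised structure has an N9-C8 distance of 2.18 Å at the transition state. The forecast of 2.30 Å for N9-C8 turned out 0.12 Å too long, which counts as a hit. On the other side you find an N4-C2 distance of 2.09 Å. The forecast of 2.12 Å for N4-C2 turned out 0.03 Å too long, which counts as a hit. And in the finished ring? There you meet an N9-C8 distance of 1.47 Å at the product end of the path and an N4-C2 distance of 1.49 Å.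

How far have the bonds come at the saddle point? The charges are IAO charges and the bond orders are of Wiberg's kind, in the IAO basis, at B3LYP-D3(BJ)/def2-SVP. The two forming bonds show N9-C8 with a bond order of 0.31 at the transition state and N4-C2 with a bond order of 0.39. The bonds already present in the partners show N9-N3 with a bond order of 1.45, C8-C2 with a bond order of 1.50 and N3-N4 with a bond order of 2.02. Put as progress, N9-C8 stands at 32% of its change in bond order, and N4-C2 stands at 40% of its change in bond order. The two forming bonds have made 36% of their change in bond order on average, with a synchronicity of 0.90 at the transition state. The blind forecast that the transition state would be central does not hold: the transition state is early.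

What has happened to the electrons by this point? Partner A has taken up 0.11 e of charge at the transition state, and partner B has given up 0.11 e of charge at the transition state. Now look at single atoms. You start with a charge of -0.31 e on N9 at the reactant end of the path and arrive at a charge of -0.23 e on N9 at the transition state. On the alkene side you start with a charge of -0.14 e on C8 at the reactant end of the path and arrive at a charge of -0.08 e on C8 at the transition state.

Which frontier orbitals face each other across the narrower gap? Partner A brings the HOMO of partner A at -6.9 eV at B3LYP-D3(BJ)/def2-SVP and the LUMO of partner A at -0.7 eV at B3LYP-D3(BJ)/def2-SVP. Partner B brings the HOMO of partner B at -6.6 eV at B3LYP-D3(BJ)/def2-SVP and the LUMO of partner B at 0.7 eV at B3LYP-D3(BJ)/def2-SVP. The gap from the HOMO of partner A to the LUMO of partner B at B3LYP-D3(BJ)/def2-SVP, 7.6 eV, is larger than the gap from the HOMO of partner B to the LUMO of partner A at B3LYP-D3(BJ)/def2-SVP, 5.9 eV.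

Now for the energy, the final question for today. What follows is electronic energy at ωB97M-V/def2-TZVP on geometries from B3LYP-D3(BJ)/def2-SVP in the gas phase, with each barrier counted from the complex of the two partners, wherever nothing else is named. The whole step comes with a reaction energy of -25.6 kcal/mol in electronic energy between the minima at the two ends of the path at ωB97M-V/def2-TZVP//B3LYP-D3(BJ)/def2-SVP in the gas phase. And the climb? The calculation gives a barrier of 25.3 kcal/mol in electronic energy above the complex of the two partners at ωB97M-V/def2-TZVP//B3LYP-D3(BJ)/def2-SVP in the gas phase. The blind forecast of 24.0 kcal/mol for the barrier in electronic energy above the complex of the two partners at ωB97M-V/def2-TZVP//B3LYP-D3(BJ)/def2-SVP in the gas phase turned out 1.3 kcal/mol too low, which counts as a hit.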